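`[N-:9]=[N+:3]=[O:7].C[Si](C)(C)/[CH:1]=[CH:8]/C`

C1 carries the trimethylsilyl group and one hydrogen; C8, its neighbour across the double bond, carries a methyl group and one hydrogen. Each alkene carbon therefore has one substituent, and the two substituents differ. The partner of this alkene is a chain of three atoms, with N9 at one end, N3 in the middle and O7 at the other end. As drawn, N9 has a formal negative charge, N3 a formal positive charge and O7 none, and N9 and O7 are each joined to N3 by a double bond. The reaction as drawn is `[N-:9]=[N+:3]=[O:7].C[Si](C)(C)/[CH:1]=[CH:8]/C>>C[Si](C)(C)[C@@H:1]1[O:7][N:3]=[N:9][C@H:8]1C`. As drawn, from left to right, this step is a 1,3-dipolar cycloaddition of nitrous oxide to an alkene.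

The right-hand side of the drawing says which atoms must meet. O7 is joined to C1 in the ring, and N9 to C8, so two bonds form and a ring of five atoms closes, running C1, O7, N3, N9, C8 and back to C1. The trimethylsilyl group therefore stands on the ring carbon next to oxygen, and the methyl group on the ring carbon next to nitrogen. C1-C8 drops to a single bond, and so does O7-N3. N3 and N9 stand joined by a double bond in the ring. What the drawing leaves open is the energy of the path and the place of its transition state. For all that comes, unless the sentence names something else, read every energy as electronic energy at B3LYP-D3(BJ)/def2-SVP in the gas phase and every barrier as measured from the complex of the two partners. In the same way, the bond orders are of Wiberg's kind, in the IAO basis and the charges are IAO charges.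

How far apart do the pairs O7 and C1, N9 and C8 stand on the climb? At 25% of the stretch of the path in which the bonds change, the electronic energy at B3LYP-D3(BJ)/def2-SVP in the gas phase is 22.8 kcal/mol above the complex of the two partners, with O7-C1 at 2.30 Å (bond order 0.15), N9-C8 at 2.21 Å (0.21).

How high is the transition state? The calculation finds a 26.7 kcal/mol barrier at B3LYP-D3(BJ)/def2-SVP in the gas phase, in electronic energy, above the complex of the two partners. Beside it stands a 30.9 kcal/mol barrier at ωB97M-V/def2-TZVP//B3LYP-D3(BJ)/def2-SVP in the gas phase, in electronic energy, above the complex of the two partners.

Where on the stretch does the transition state lie? 46% of the stretch of the path in which the bonds change lies before the transition state.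

And how far have the two forming bonds come there on the scale of their bond orders? Early or late is judged here by the bond orders: on average the two forming bonds have come 41% of their way at the transition state (early under 40%, late over 60%), which makes it central; the place on the way, in per cent of the stretch, is a second measure. The path has a single stage.

What do the same pairs, O7 with C1 and N9 with C8, show further on? At 98% of the stretch of the path in which the bonds change, the electronic energy at B3LYP-D3(BJ)/def2-SVP in the gas phase is 3.3 kcal/mol above the complex of the two partners, with O7-C1 at 1.60 Å (bond order 0.83), N9-C8 at 1.53 Å (0.93).

At 98% of that stretch the path is not yet at its end: the energy there lies 5.3 kcal/mol above the minimum at the product end of the path. The step has a reaction energy of -2.0 kcal/mol at B3LYP-D3(BJ)/def2-SVP in the gas phase, in electronic energy, between the minima at the two ends of the path.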